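In the reaction `N#[C:7][CH:5](N)/[C:4](N)=[N:9]/N>>N#[C:7][N:9](N)/[C:4](N)=[CH:5]\N`, N9-C7 has to form and C5-C7 has to break. By its class are meant the steps of two public data sets, computed anew, that share its pattern of bonds formed, broken and changed in order between the same elements. One molecule goes in and one comes out, with the same atoms on both sides, so the step is an isomerisation. Neither structure as drawn holds a ring or a formal charge. The reactant `N#[C:7][CH:5](N)/[C:4](N)=[N:9]/N` is an open chain that runs from the nitrile nitrogen through C7, C5 and C4 to N9 and on to a terminal amino nitrogen. C5 is a saturated carbon bearing one hydrogen, an amino group, the cyano group through C7, and C4. C4 bears an amino group of its own and stands doubly bonded to N9. N9 bears an amino group as well and carries no hydrogen. Four bonds change, all among C7, C5, C4 and N9. C5-C7 breaks and N9-C7 forms, so the cyano group passes as a unit from C5 to N9, across C4. C5-C4 rises to a double bond and C4-N9 drops to a single bond. At the saddle point the reacting atoms form a ring of four atoms. The triple bond of the cyano group, the three amino groups and the hydrogen on C5 stay where they are drawn on both sides of the arrow, so no hydrogen shifts in this step. In the product `N#[C:7][N:9](N)/[C:4](N)=[CH:5]\N`, N9 bears the cyano group, its amino group and C4 through three single bonds, and C5 bears its hydrogen and its amino group beside the new double bond to C4. Electronic energies in the gas phase, barriers from the minimum at the reactant end of the path; both levels on geometries from B3LYP-D3(BJ)/def2-SVP. 0.0 kcal/mol: by so much this step's barrier moves from M06-2X/def2-TZVP, 62.6 kcal/mol, to ωB97M-V/def2-TZVP, 62.6 kcal/mol. Over 282 steps of the class, computed alike, that change has a median of -0.1 kcal/mol; its middle eight tenths run from -0.8 kcal/mol to +1.0 kcal/mol: this step lies inside that span. The class's median move, -0.1 kcal/mol, is small: what counts on a next step of this class computed alike is the allowance: the barrier at M06-2X/def2-TZVP with the median added came within 1.1 kcal/mol of the barrier at ωB97M-V/def2-TZVP in eight of ten or more of these steps. For this step too the sum came within the allowance: 62.5 kcal/mol, 0.1 kcal/mol from its barrier at ωB97M-V/def2-TZVP; with nothing added the two barriers lie 0.0 kcal/mol apart; this step is one of the 282 steps counted.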